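`C=C[C:3]#[N+:4][O-:9].c1coc([C:1]#[N:7])n1>>C=C[c:3]1[n:4][o:9][c:1](-c2ncco2)[n:7]1`

`Cl[C:3]#[N+:4][O-:9].c1coc([C:1]#[N:7])n1>>Cl[c:3]1[n:4][o:9][c:1](-c2ncco2)[n:7]1`

Taken from left to right as drawn, the one reaction is a 1,3-dipolar cycloaddition of a nitrile oxide to a cyano group and so is the other.

The vinyl member and the chloro member share one partner on the left-hand side: an oxazole ring that carries a cyano group, with C1 as the carbon and N7 as the nitrogen of that group. The other molecule on that side is in each case a nitrile oxide, a chain of C3, N4 and O9 with a triple bond between C3 and N4, a formal positive charge on N4 and a formal negative charge on O9. The right-hand side of each reaction is a single molecule, in which the five labelled atoms make up a ring in the order C3, N4, O9, C1, N7. Two bonds are new on that side: C3-N7 and O9-C1. No bond between labelled atoms is gone outright. C3-N4 and N7-C1, drawn triple on the left-hand side, can be drawn double in the ring, and the two formal charges are gone. The one group that is changed is the substituent on C3: a vinyl group in the vinyl member, a chlorine atom in the chloro member. C3 is an atom whose bonds change, and the group sits directly on it on both sides, on the nitrile oxide carbon at the left and on a carbon of the new ring at the right.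

One definition serves both members: right-hand side less left-hand side, taken between the separate, relaxed molecules of the two sides; two reaction energies within 1.0 kcal/mol of each other are too close to call; otherwise the more negative one is named as the lower; what is compared throughout is the electronic reaction energy at B3LYP-D3(BJ)/def2-SVP; reactants and products keep their gas-phase structures, and the solvent model is applied to these in a single-point calculation.

In the gas phase the reaction energy of the vinyl member is -57.2 kcal/mol and that of the chloro member -65.0 kcal/mol: a difference of 7.8 kcal/mol, and the chloro member lies lower.

In a conductor-like polarizable continuum model of toluene the vinyl member shows a reaction energy of -56.2 kcal/mol, the chloro member one of -64.0 kcal/mol, so that the chloro member lies 7.8 kcal/mol lower.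

Subtracting the vinyl member's reaction energy from the chloro member's gives the energy of a formal exchange: the chloro member's reaction forwards, the vinyl member's backwards.

As the medium changes, the vinyl member's reaction energy shifts by +1.0 kcal/mol, the chloro member's by +1.0 kcal/mol; the difference is -7.8 kcal/mol both times: unchanged to the tenth.

In this class, where 60 pairs of 45 reactions are counted, by size, reaction energies shift by 1.9 kcal/mol in the median and differences change by 0.4 kcal/mol; eight in ten differences change by no more than 0.6 kcal/mol; for the 39 pairs that can be ranked in the gas phase, the ranking in the conductor-like model of toluene is the same in 37, reversed in none and too close to call in 2; that count includes this pair.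

For a pair of the class that was not counted, the difference in the conductor-like model of toluene can be put equal to the one in the gas phase, a rule that is off by 0.6 kcal/mol or less eight times out of ten; the ranking is kept in 37 of 39 ranked pairs; the 0.4 kcal/mol of a difference compares with 1.9 kcal/mol for a reaction energy on its own: at least double; the counts compare one setting with the other and give no verdict on the continuum model.

In this pair the difference is the same to the tenth at both settings, within the rule's 0.6 kcal/mol; and the chloro member keeps the lower reaction energy from the gas phase to the conductor-like model of toluene.

How often such an estimate holds was counted on some computed cases of the class; for further cases it may hold less often.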